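At the reactant end two molecules lie side by side as a complex: `c1ccc([N+:7](=[CH2:6])[O-:2])cc1` and `CO[C:4]#[CH:8]`. In the one, N7 carries a phenyl ring and a formal positive charge, is drawn with a double bond to the methylene carbon C6, and holds O2, which has the formal negative charge. In the other, C4 bears a methoxy group and is drawn with a triple bond to C8, the carbon that has a hydrogen.

The product is `CO[C:4]1=[CH:8][CH2:6][N:7](c2ccccc2)[O:2]1`, a ring of five atoms as drawn. Two bonds are new. C6-C8 forms, and O2-C4 forms. The drawn structures show what goes with that. C6-N7 drops to a single bond. The triple bond between C8 and C4 is a double bond in the product. The formal charges on N7 and O2 are gone.

Three things are open. How many stages does the path have? Where on it does the transition state lie, and how high? How far apart are the ends of the two new bonds at that place, and how far apart are they once the top is passed?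

On the number of stages, the path runs in one stage. The reacting atoms C6, N7, O2, C4 and C8 form a ring of five atoms at its one transition state.

Two conventions are needed from here on. As to what is counted, the charges are IAO charges and the bond orders are of Wiberg's kind, in the IAO basis. As to energies, unless something else is named, an energy here is an electronic energy at B3LYP-D3(BJ)/def2-SVP in the gas phase, and a barrier is counted from the complex of the two partners.

Now the place of the top. In the calculation, the transition state lies at 32% of the stretch of the path in which the bonds change, and judged by how far the bond changes have come, the transition state is early.

What is there to look at in the molecule at that place? The two gaps that are to close, from C6 to C8 and from O2 to C4, and the energy that belongs to them. The computed path has this point: 32% into the stretch of the path in which the bonds change, the electronic energy at B3LYP-D3(BJ)/def2-SVP in the gas phase stands at 11.1 kcal/mol above the complex of the two partners; C6-C8 is 2.21 Å long (bond order 0.31), O2-C4 is 2.31 Å long (0.21).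

How high is the climb, then? The geometry's own level yields a barrier in electronic energy above the complex of the two partners at B3LYP-D3(BJ)/def2-SVP in the gas phase that comes to 11.1 kcal/mol. A second energy on the same geometry comes out as a barrier in electronic energy above the complex of the two partners at ωB97M-V/def2-TZVP//B3LYP-D3(BJ)/def2-SVP in the gas phase that comes to 14.2 kcal/mol.

When does each new bond reach the middle of its change? For the carbon-carbon bond, C6-C8 is half changed at 43% of the stretch of the path in which the bonds change. For the oxygen-carbon bond, O2-C4 is half changed at 59% of that stretch.

What remains is the side beyond the top. The things to watch are the same two distances with their bond orders, and the sign of the energy against the complex. On that side, 74% into the stretch of the path in which the bonds change, the electronic energy at B3LYP-D3(BJ)/def2-SVP in the gas phase stands at 20.5 kcal/mol below the complex of the two partners; C6-C8 is 1.64 Å long (bond order 0.91), O2-C4 is 1.84 Å long (0.67).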